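`O=[C:3]([N:2]=[N+:1]=[N-:9])[CH2:7]Oc1ccccc1>>[N:9]#[N:1].O=[C:3]=[N:2][CH2:7]Oc1ccccc1`

`CC(=O)OC[CH2:7][C:3](=O)[N:2]=[N+:1]=[N-:9]>>CC(=O)OC[CH2:7][N:2]=[C:3]=O.[N:1]#[N:9]`

Taken from left to right as drawn, the one reaction is a Curtius rearrangement and so is the other.

One change separates the two structures: the group on C7, phenoxy in the phenoxy member and acetoxymethyl in the acetoxymethyl member. Left-hand side of each reaction: one molecule, an acyl azide, whose carbonyl carbon C3 carries C7 and the chain N2, N1, N9. Right-hand side: two molecules, an isocyanate with the chain C7, N2, C3 and the carbonyl oxygen still on C3, and dinitrogen, made of N1 and N9. The bond changes are the same in both members. C7-N2 forms, a bond the left-hand side does not have. C7-C3 breaks, and N2-N1 breaks. C3-N2 rises to a double bond, and N1-N9 rises to a triple bond. Now the varied group. It sits directly on C7, an atom whose bonds change, on both sides: beside C3 on the left-hand side, beside N2 on the right-hand side. In the phenoxy member an ether oxygen is bonded to C7, and the benzene ring stands on that oxygen. In the acetoxymethyl member a methylene carbon is bonded to C7, and the ester oxygen stands on that methylene.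

Reaction energies are ranked with their signs, the more negative being the lower, and not ranked at 1.0 kcal/mol or less apart; one definition serves both members: right-hand side less left-hand side, taken between the separate, relaxed molecules of the two sides; the same structures, optimised at B3LYP-D3(BJ)/def2-SVP, are used for both kinds of energy, and the harmonic frequencies come from that level; the level B3LYP-D3(BJ)/def2-SVP and the gas phase are common to the four reaction energies; the conditions behind a free energy are an ideal gas at 1 atm for each molecule, and 298.15 K; one molecule ends as two in both reactions: translation and rotation are gained at the cost of vibration, a gain of entropy that the free energy counts and the electronic energy does not.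

The phenoxy member's reaction energy in electronic energy amounts to -47.9 kcal/mol, the acetoxymethyl member's to -44.5 kcal/mol: a difference of 3.4 kcal/mol, and the phenoxy member lies lower.

For the reaction energy in free energy the calculation returns -60.2 kcal/mol for the phenoxy member and -56.4 kcal/mol for the acetoxymethyl member; the difference comes to 3.8 kcal/mol, and the lower value belongs to the phenoxy member.

Run the acetoxymethyl member's reaction forwards and the phenoxy member's backwards, on paper: the energy of that exchange is the acetoxymethyl member's reaction energy less the phenoxy member's.

The step from electronic energy to free energy changes the reaction energy of the phenoxy member by -12.3 kcal/mol and that of the acetoxymethyl member by -11.9 kcal/mol; the difference was +3.4 kcal/mol and becomes +3.8 kcal/mol: a change of 0.4 kcal/mol.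

In this class, where 297 pairs of 203 reactions are counted, by size, reaction energies shift by 12.7 kcal/mol in the median and differences change by 0.4 kcal/mol; eight in ten differences change by no more than 0.8 kcal/mol; a lower member is named in electronic energy in 148 pairs; in free energy that member stays lower in 126, gives way in none, and the call is too close in 22; this pair was itself counted.

If a further pair from the class is to be judged, the difference in free energy can be put equal to the one in electronic energy, a rule that is off by 0.8 kcal/mol or less eight times out of ten; in 126 of the 148 ranked pairs the lower member stays the same; single reaction energies are shifted at least twice as much, 12.7 kcal/mol against 0.4 kcal/mol in the median; the accuracy of the harmonic treatment is not what these counts test.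

This pair's own difference changes by 0.4 kcal/mol between the two settings, within the rule's 0.8 kcal/mol; the phenoxy member stays the lower member, in electronic energy and in free energy.

How often such an estimate holds was counted on some computed cases of the class; for further cases it may hold less often.

The electronic reaction energies are better taken from ωB97M-V/def2-TZVP, which on the same geometries gives -57.0 kcal/mol for the phenoxy member and -53.3 kcal/mol for the acetoxymethyl member.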